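A: What the forecaster could see was the pair of structures, the reactant `C[CH:9](N)[C:7](=O)/[N:8]=[C:4](\N)O` and the product `C[CH:9](N)[C:4](N)(O)[N:8]=[C:7]=O`, the bonds that change, and the method. What it did not see was any number.

B: Read the structures for me before we come to its reasoning.

A: In the reactant C9 is bonded to C7, and N8 sits between C7 and C4. In the product C9 is bonded to C4, and N8 still sits between the two carbons. C9-C7 breaks and C9-C4 forms. C9, C7, N8 and C4 make up a ring of four atoms at the saddle point.

B: How did the forecaster argue toward a barrier?

A: The forecaster pictured C9 held over the unit of C7, N8 and C4 with both bonds partial. It reasoned that a thermal shift of an alkyl group over such a framework would lack a helpful orbital alignment. The forecaster thought that the amino group on C9 could lend some stabilisation to positive character there, but it judged that this would not make the shift easy. It also argued that the amino and hydroxy groups on C4 should make that carbon a poor acceptor for C9. The forecaster held that the oxygen on C7 would help the departing fragment. From all this it expected a very high barrier.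

B: And the look of the transition state?

A: The forecaster expected the two partial bonds to be long and close in length, with C9-C4 guessed a touch shorter than C9-C7. Its committed guess was that the transition state would be central.

B: Then the geometry. What does the saddle point look like?

A: The calculation gives C9-C4 at 2.20 Å and C9-C7 at 2.20 Å at the transition state.

B: Lengths alone say nothing about shares of change. What are the bond orders?

A: A word on definitions: bond orders are Wiberg bond orders in the IAO basis and charges are IAO charges, at B3LYP-D3(BJ)/def2-SVP on the data set's geometries. The calculation gives C9-C4 with a bond order of 0.31 at the transition state and C9-C7 with a bond order of 0.30. On how far each has come: C9-C4 stands at 34% of its change in bond order, and C9-C7 stands at 68% of its change in bond order. For the pair, on average the two forming and breaking bonds stand at 51% of their change in bond order.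

B: And the two bonds to N8?

A: The calculation gives C7-N8 with a bond order of 1.57 and C4-N8 with a bond order of 1.03.

B: Where does the charge sit among the carbons?

A: The calculation puts a charge of -0.19 e on C9, a charge of 0.47 e on C7 and a charge of 0.50 e on C4.

B: Now the energies. Under which convention?

A: The convention: unless something else is named, an energy here is an electronic energy at B3LYP-D3/TZVP in the gas phase, and a barrier is counted from the reactant as the data set optimised it on its own. The energies are the RGD1 data set's own, at B3LYP-D3/TZVP; the set assigned the saddle point to this reaction with a trained classifier and reports no path followed from it at a DFT level; bond orders and charges are ours, at B3LYP-D3(BJ)/def2-SVP on the data set's geometries. The calculation gives a 63.9 kcal/mol barrier in electronic energy at B3LYP-D3/TZVP in the gas phase (above the reactant as the data set optimised it on its own).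

B: And the two sides against each other?

A: The calculation gives a reaction energy of 3.9 kcal/mol in electronic energy at B3LYP-D3/TZVP in the gas phase (between the molecules of the two sides, each as the data set optimised it on its own). For the back reaction it gives a reverse barrier of 60.0 kcal/mol in electronic energy at B3LYP-D3/TZVP in the gas phase (above the product as the data set optimised it on its own).

B: Go through the guesses one by one. The barrier?

A: On the barrier: the blind forecast of 55.0 kcal/mol for the barrier in electronic energy at B3LYP-D3/TZVP in the gas phase (above the reactant as the data set optimised it on its own) came out 8.9 kcal/mol too low.

B: The forming bond?

A: On its length: the blind forecast of 2.10 Å for C9-C4 at the transition state came out 0.10 Å too short, which counts as a hit.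

B: The breaking bond?

A: On its length: the forecast of 2.15 Å for C9-C7 came out 0.05 Å too short, which counts as a hit.

B: And the position of the transition state?

A: On that: the blind forecast that the transition state would be central holds: the transition state is central.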